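`CCC(=O)[C:9]1=[CH:3][O:1][C:4]1(C)C>>CCC(=O)[C:9]([CH:3]=[O:1])=[C:4](C)C`

`C[C:4]1(C)[O:1][CH:3]=[C:9]1c1ccncc1>>C[C:4](C)=[C:9](c1ccncc1)[CH:3]=[O:1]`

The pair shown is made of two reactions of a single class: from left to right as drawn, a four-electron ring opening of a 2H-oxete each time.

In both the propanoyl member and the 4-pyridyl member, the left-hand side is a four-membered ring of O1, C3, C9 and C4, with a double bond between C3 and C9 and two methyl groups on C4, and the right-hand side is an open chain. The O1-C4 bond is lost, so the ring is gone. O1-C3 rises to a double bond, and C3 is then the carbon of an aldehyde group. C9-C4 rises to a double bond, which bears the two methyl groups at its C4 end. C3-C9 drops to a single bond. The one group that is changed stands on C9: a propanoyl group, bonded through its carbonyl carbon, in the propanoyl member, and a pyridine ring, bonded through the ring carbon opposite its nitrogen, in the 4-pyridyl member. C9 is itself an atom whose bonds change, so the group sits directly on such an atom on each side: on the left-hand side on a ring atom between C3 and C4, on the right-hand side on the carbon that joins the aldehyde carbon C3 to the alkene carbon C4.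

Two reaction energies within 1.0 kcal/mol of each other are too close to call; otherwise the more negative one is named as the lower; right-hand side less left-hand side, taken between the reactant and the product, each at its lowest located minimum: that is either member's reaction energy; neither the kind of energy nor the level changes: each number is an electronic reaction energy at B3LYP-D3(BJ)/def2-SVP; the four numbers rest on the structures optimised in the gas phase.

The propanoyl member's reaction energy in the gas phase amounts to -16.0 kcal/mol, the 4-pyridyl member's to -18.3 kcal/mol: the 4-pyridyl member is lower in reaction energy by 2.3 kcal/mol.

For the reaction energy in a conductor-like polarizable continuum model of toluene the calculation returns -16.5 kcal/mol for the propanoyl member and -18.3 kcal/mol for the 4-pyridyl member, so that the 4-pyridyl member lies 1.8 kcal/mol lower.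

On paper, the 4-pyridyl member's reaction forwards and the propanoyl member's backwards add up to an exchange, whose energy is the 4-pyridyl member's reaction energy less the propanoyl member's.

Between the gas phase and the conductor-like model of toluene the shifts in reaction energy are -0.5 kcal/mol for the propanoyl member, 0.0 kcal/mol for the 4-pyridyl member; with its sign, the difference is -2.3 kcal/mol before and -1.8 kcal/mol after the change, 0.5 kcal/mol apart.

For this class the count runs over 368 pairs, which draw on 264 reactions: the median shift of a reaction energy is 0.5 kcal/mol in size, the median change of a difference 0.3 kcal/mol; eight in ten differences change by 0.6 kcal/mol or less; a lower member can be named in the gas phase in 303 pairs: in the conductor-like model of toluene the same member is lower in 295, the other in none, and the call is too close in 8; that count includes this pair.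

If the pair is a new one of this class, no correction is applied: the difference in the gas phase is taken over in the conductor-like model of toluene, and eight times out of ten that misses by 0.6 kcal/mol or less; the ranking is kept in 295 of 303 ranked pairs; single reaction energies are shifted more, but less than twice as much: 0.5 kcal/mol against 0.3 kcal/mol in the median; the accuracy of the continuum model is not what these counts test.

Carried over unchanged, this pair's difference would be off by 0.5 kcal/mol, within the 0.6 kcal/mol allowed; in the gas phase as in the conductor-like model of toluene, the lower reaction energy belongs to the 4-pyridyl member.

How often such an estimate holds was counted on some computed cases of the class; for further cases it may hold less often.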